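On seeing the two reactants, `CC(=O)O` and `C=CN`, the forecaster thought of a four-centre addition of the acid to the double bond of the amine partner. As drawn in `C[C:1](=O)[OH:3].N[CH:2]=[CH2:8]>>C[C:1](=O)[C@H:2](N)[CH2:8][OH:3]`, three bonds change between the reactant side and the product `C[C:1](=O)[C@H:2](N)[CH2:8][OH:3]`. C1-C2 forms. O3-C8 forms. C1-O3 breaks. The reacting atoms C1, C2, C8 and O3 make a ring of four atoms at the saddle point, and the hydroxyl oxygen that sits on the carbonyl carbon in the acid sits on the methylene carbon in the product.

The forecaster reasoned that so tight a ring would be electronically disfavoured for a thermal addition of this kind. It reasoned further that the nitrogen lone pair should push electron density toward C8, so that C8 would be the nucleophilic carbon of the double bond. The pairing demanded by the product was therefore expected to be mismatched, since C2 would have to bond to the electrophilic C1 while C8 would have to take up the oxygen. The forecaster argued that C1 would give up its carbonyl conjugation and that a strong carbon-oxygen single bond would have to stretch while its replacement was still poorly made. From these reasons together the forecaster expected a barrier above the range of ordinary polar additions. On the look of the transition state, the forecaster judged that the exchange of bonds should leave the product somewhat below the reactants, and it expected a transition state of central character. The forecaster pictured a partly made C1-C2 and a stretched C1-O3, and it gave a guessed length for each.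

The geometry comes next. The calculation places the four ring atoms at lengths of 1.89 Å for C1-C2 and 1.97 Å for O3-C8 and 1.71 Å for C1-O3 at the transition state. Within that ring, C1-O3 at the transition state, 1.71 Å, is shorter than O3-C8, 1.97 Å.

How far the bonds have changed needs a definition: by bond order is meant the Wiberg bond order in the IAO basis, by charge the IAO charge, at B3LYP-D3(BJ)/def2-SVP on the data set's geometries. On that footing the saddle point shows C1-C2 with a bond order of 0.49 at the transition state, O3-C8 with a bond order of 0.38 and C1-O3 with a bond order of 0.56. The former double bond appears as C2-C8 with a bond order of 1.30. Expressed as shares of each bond's change, C1-C2 stands at 52% of its change in bond order, and O3-C8 stands at 39% of its change in bond order. For the breaking bond, C1-O3 stands at 48% of its change in bond order. Over the set, the three forming and breaking bonds have made 46% of their change in bond order on average, and the calculation gives a synchronicity of 0.92 at the transition state. The charges at the four centres are a charge of 0.44 e on C1 at the transition state, a charge of -0.57 e on O3 and a charge of -0.08 e on C8. The remaining ring atom carries a charge of -0.09 e on C2.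

The energies require a stated convention: the level is B3LYP-D3/TZVP in the gas phase and the energies are given in electronic energy, unless something else is named; a barrier is counted from the separate reactants, each as the data set optimised it on its own. The energies are the RGD1 data set's own, at B3LYP-D3/TZVP; the set assigned the saddle point to this reaction with a trained classifier and reports no path followed from it at a DFT level; bond orders and charges are ours, at B3LYP-D3(BJ)/def2-SVP on the data set's geometries. The calculation gives a barrier of 58.2 kcal/mol in electronic energy at B3LYP-D3/TZVP in the gas phase (above the separate reactants, each as the data set optimised it on its own). Between the two sides it gives a reaction energy of -4.3 kcal/mol in electronic energy at B3LYP-D3/TZVP in the gas phase (between the molecules of the two sides, each as the data set optimised it on its own). For the way back it gives a reverse barrier of 62.5 kcal/mol in electronic energy at B3LYP-D3/TZVP in the gas phase (above the product as the data set optimised it on its own).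

The verdicts can now be taken item by item. On the height of the barrier, the blind forecast of 52.0 kcal/mol for the barrier in electronic energy at B3LYP-D3/TZVP in the gas phase (above the separate reactants, each as the data set optimised it on its own) came out 6.2 kcal/mol too low. On the forming carbon-carbon bond, the blind forecast of 2.05 Å for C1-C2 at the transition state came out 0.16 Å too long. On the breaking carbon-oxygen bond, the forecast of 1.90 Å for C1-O3 came out 0.19 Å too long. On the character of the saddle point, the blind forecast that the transition state would be central holds: this is a central transition state. A second calculation, at the more reliable ωB97M-V/def2-TZVP//B3LYP-D3(BJ)/def2-SVP and with each molecule at its lowest located minimum, gives this step a forward barrier of 67.0 kcal/mol.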